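What could the forecaster see, and what was hidden from it? It saw the open chain `C/[N:6]=[C:9](\C)[C:3](O)=[C:1]=O` and the ring `C[N:6]1[C:1](=O)[C:3](O)=[C:9]1C`, the bonds that change, and what was asked. It saw no energy, no distance and no bond order.

What do the drawn structures alone say? N6 is doubly bonded to C9, C9 is singly bonded to C3, and C3 is doubly bonded to C1, which carries the terminal oxygen. C3 bears the hydroxy group, and both C9 and N6 bear a methyl group. N6-C1 forms, so a ring of four atoms closes. C3-C1 drops to a single bond. C3-C9 rises to a double bond. C9-N6 drops to a single bond.

How did the forecaster go from there to a barrier? The forecaster reasoned that the lone pair on N6 would feed into C1 with no twisting of the chain ends. It reasoned that C1 would be a willing target for that lone pair, and that the lone pair would already be turned toward C1. To the forecaster this should keep the intrinsic cost down. The forecaster held that the small ring would exact a price of its own, so that the closure should give back hardly any energy. It weighed the ease of approach against that price and guessed a barrier on this balance. The forecaster argued that bond formation would have to go a good way before the ring is committed, so it expected a late transition state. From the same reasoning it guessed a length for the forming bond at the saddle point.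

What has to be known to test the geometry? The place of N6 relative to C1 at the saddle point. The calculation gives an N6-C1 distance of 1.95 Å at the transition state, and the closed ring shows an N6-C1 distance of 1.45 Å at the product end of the path. The reacting atoms at the saddle point form a ring of four, and the mode across it has a single imaginary frequency of 249i cm-1.

How far along are the bonds there? A convention is needed for that question: by bond order is meant the Wiberg bond order in the IAO basis, by charge the IAO charge, at B3LYP-D3(BJ)/def2-SVP. The calculation then gives N6-C1 with a bond order of 0.46 at the transition state, and N6-C1 stands at 42% of its change in bond order. Around the rest of the ring it finds C3-C1 with a bond order of 1.28, C3-C9 with a bond order of 1.23 and C9-N6 with a bond order of 1.48. What of the charges on the two atoms that meet? The calculation gives N6 with a charge of -0.32 e at the reactant end of the path and C1 with a charge of 0.44 e. At the saddle point it gives N6 with a charge of -0.29 e at the transition state and C1 with a charge of 0.41 e. As for intermediate stops, the path has a single stage.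

How high is the climb, and counted from where? The convention comes in here: unless something else is named, an energy here is an electronic energy at ωB97M-V/def2-TZVP on geometries from B3LYP-D3(BJ)/def2-SVP in the gas phase, and a barrier is counted from the minimum at the reactant end of the path. For the closure the calculation gives a barrier of 10.7 kcal/mol in electronic energy above the minimum at the reactant end of the path at ωB97M-V/def2-TZVP//B3LYP-D3(BJ)/def2-SVP in the gas phase. Between open chain and ring it gives a reaction energy of -6.4 kcal/mol in electronic energy between the minima at the two ends of the path at ωB97M-V/def2-TZVP//B3LYP-D3(BJ)/def2-SVP in the gas phase. At this level and between these minima, the closure gives back more energy than the forecaster expected.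

Now the guesses, one at a time. On the forming bond: the blind forecast of 1.85 Å for N6-C1 at the transition state came out 0.10 Å too short, which counts as a hit. On the place of the saddle point along the path: the blind forecast that the transition state would be late does not hold: the saddle point is central. On the height: the blind forecast of 18.0 kcal/mol for the barrier in electronic energy above the minimum at the reactant end of the path at ωB97M-V/def2-TZVP//B3LYP-D3(BJ)/def2-SVP in the gas phase came out 7.3 kcal/mol too high.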